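`O=[C:6]=[CH:1]F.CCC[CH:2]=[O:4]`

Fluorine and one hydrogen sit on C1 of the ketene `O=[C:6]=[CH:1]F`, and C1 is doubly bonded to C6, the central ketene carbon, which also carries a doubly bonded oxygen. A propyl chain and one hydrogen sit on C2, the carbonyl carbon of the aldehyde `CCC[CH:2]=[O:4]`, and O4 is its carbonyl oxygen. The product is drawn as `CCC[C@H:2]1[C@H:1](F)[C:6](=O)[O:4]1`. As drawn, from left to right, this step is a [2+2] cycloaddition of a ketene with a carbonyl compound to a beta-lactone. Two bonds form: C1-C2 joins the two carbons that bear the fluorine and the propyl chain, and C6-O4 joins the central ketene carbon to the aldehyde oxygen. C1-C6 drops to a single bond, and C2-O4 drops to a single bond. The product ring has four atoms, and in it C6 is the carbonyl carbon of a cyclic ester with O4 as the ring oxygen. C1 and C2 are drawn as stereocentres in the product, each with four different substituents. All energies are electronic energies in the gas phase; reaction energies are differences between the separate, relaxed molecules of the two sides; both levels are run on one set of geometries, from B3LYP-D3(BJ)/def2-SVP. From B3LYP/def2-SVP to B3LYP-D3(BJ)/def2-SVP this step's reaction energy goes from -40.0 kcal/mol to -43.8 kcal/mol, a shift of -3.8 kcal/mol. Within the class, over 383 counted steps, the median shift is -5.6 kcal/mol and eight of ten fall between -7.2 kcal/mol and -4.3 kcal/mol; this step, one of those counted, lies over that span. For a further step of this class, take 5.6 kcal/mol off its reaction energy at B3LYP/def2-SVP to estimate the one at B3LYP-D3(BJ)/def2-SVP, give or take 1.6 kcal/mol, that span's farthest reach from its median; that margin is on the change of level alone. For this step the rule yields -40.0 kcal/mol less 5.6 kcal/mol, that is -45.6 kcal/mol; the calculation at B3LYP-D3(BJ)/def2-SVP has -43.8 kcal/mol, a gap of 1.8 kcal/mol, outside the margin.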